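What does "the barrier" of this step mean, when one saddle point can be quoted with several different numbers?

Begin with the groups around the reacting atoms in the reaction as drawn: `CC[C:4]#[N+:5][CH2-:6].COC(OC)[C:7]#[C:8]C>>CC[C:4]1=[N:5][CH2:6][C:7](C(OC)OC)=[C:8]1C`. C4 carries an ethyl group and a triple bond to N5, which bears a formal positive charge. Next to N5 stands C6, a methylene end with a formal negative charge. In the alkyne, C7 carries the dimethoxymethyl group and C8 a methyl group. Two bonds form, C4-C8 and C6-C7. The product holds a five-membered ring with a carbon-nitrogen double bond and a carbon-carbon double bond.

The step drawn here, read from left to right, is a 1,3-dipolar cycloaddition of a nitrile ylide to an alkyne.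

Before any number, take what a forecaster reasoned from these structures. The forecaster reasoned that the carbanionic methylene end is a very high-lying donor. The forecaster judged the alkyne only weakly activated and roughly neutral. That should put the barrier somewhat above that of an ester-substituted alkyne, yet the barrier should still be low since the dipole is so reactive. The forecaster expected a strongly negative reaction energy. It reasoned that the highly energetic dipole is consumed and that sigma bonds replace pi bonds.

Now to your question, which needs a convention first: the level is ωB97M-V/def2-TZVP//B3LYP-D3(BJ)/def2-SVP in the gas phase, the energies are given in electronic energy and a barrier is counted from the separated molecules, unless something else is named. For this saddle point the calculation gives a 5.7 kcal/mol barrier above the separated molecules, in electronic energy at ωB97M-V/def2-TZVP//B3LYP-D3(BJ)/def2-SVP in the gas phase. As for the height of that climb, the blind forecast of 9.0 kcal/mol for the barrier in electronic energy above the separated molecules at ωB97M-V/def2-TZVP//B3LYP-D3(BJ)/def2-SVP in the gas phase came out 3.3 kcal/mol too high.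

Where else can the count begin? The minimum at the reactant end of the path is a starting point of its own, the complex of the two partners. That zero comes with a 12.7 kcal/mol barrier above the complex of the two partners, in electronic energy at ωB97M-V/def2-TZVP//B3LYP-D3(BJ)/def2-SVP in the gas phase.

The next question is how far apart the two zeros lie at the level of the geometries. Counted from the complex of the two partners the barrier in electronic energy at B3LYP-D3(BJ)/def2-SVP in the gas phase is 9.6 kcal/mol higher than counted from the separated molecules. One caution: in a basis of this size each partner borrows the other's basis functions once the two are close, which lowers the complex and the transition state by a few kcal/mol against the separated molecules (basis-set superposition).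

Now keep the saddle point and the minima where they are, and change only the level. The barrier in electronic energy above the separated molecules in the gas phase, always with the saddle point and the minima on both sides as optimised at B3LYP-D3(BJ)/def2-SVP, comes to 2.9 kcal/mol at B3LYP-D3(BJ)/def2-SVP, 5.3 kcal/mol at B3LYP-D3(BJ)/def2-TZVP, 4.3 kcal/mol at PBE0-D3(BJ)/def2-TZVP, 6.4 kcal/mol at ωB97X-D/6-311+G(d,p) and 5.7 kcal/mol at ωB97M-V/def2-TZVP. Take the shifts one by one. Keeping the functional, set against B3LYP-D3(BJ)/def2-SVP, B3LYP-D3(BJ)/def2-TZVP//B3LYP-D3(BJ)/def2-SVP raises the barrier, counted from the separated molecules, by 2.4 kcal/mol; both barriers are in electronic energy in the gas phase. A change of both functional and basis gives the next one: set against B3LYP-D3(BJ)/def2-SVP, PBE0-D3(BJ)/def2-TZVP//B3LYP-D3(BJ)/def2-SVP raises the barrier, counted from the separated molecules, by 1.4 kcal/mol; both barriers are in electronic energy in the gas phase. Finally, set against B3LYP-D3(BJ)/def2-SVP, ωB97X-D/6-311+G(d,p)//B3LYP-D3(BJ)/def2-SVP raises the barrier, counted from the separated molecules, by 3.5 kcal/mol; both barriers are in electronic energy in the gas phase.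

Where does the step lead? The path has a reaction energy of -86.8 kcal/mol between the minima at the two ends of the path, in electronic energy at B3LYP-D3(BJ)/def2-SVP in the gas phase. The same path also has a reaction energy of -92.2 kcal/mol between the minima at the two ends of the path, in electronic energy at ωB97M-V/def2-TZVP//B3LYP-D3(BJ)/def2-SVP in the gas phase. The step has a reaction energy of -99.3 kcal/mol between the separate, relaxed molecules of the two sides, in electronic energy at ωB97M-V/def2-TZVP//B3LYP-D3(BJ)/def2-SVP in the gas phase. The blind forecast of -72.0 kcal/mol for the reaction energy in electronic energy between the separate, relaxed molecules of the two sides at ωB97M-V/def2-TZVP//B3LYP-D3(BJ)/def2-SVP in the gas phase came out 27.3 kcal/mol too high.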